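In `C[C:1](C)=[O+:7][O-:5].N#Cc1ccc(C[SH:2])cc1>>C[C:1](C)([O:7][OH:5])[S:2]Cc1ccc(C#N)cc1` two bonds have to be made, C1-S2 and O5-H2, and one has to be broken, S2-H2. The step drawn here, read from left to right, is an addition of the S-H bond of a single thiol molecule across a carbonyl oxide, computed in the gas phase. The carbonyl oxide is `C[C:1](C)=[O+:7][O-:5]`, the oxide of acetone, a chain of three heavy atoms running from C1 through O7 to O5. Its middle atom O7 carries a formal positive charge and is drawn with a double bond to C1, and its end atom O5 carries a formal negative charge. Two methyl groups sit at C1, which has no hydrogen. The thiol is `N#Cc1ccc(C[SH:2])cc1`, a benzene ring with two groups para to each other: a cyano group and a methylene carbon that bears the sulfur atom S2, with H2 on S2. Both new bonds end on the carbonyl oxide, at the two ends of its chain, C1 and O5, and both start from the two atoms of the bond that is broken. In the product `C[C:1](C)([O:7][OH:5])[S:2]Cc1ccc(C#N)cc1`, a single molecule, S2 is a thioether sulfur joined to C1 by the new bond C1-S2, and S2-H2 is gone. The former H2 stands on the end oxygen O5, and O7 and O5 make up a hydroperoxy group on C1. C1-O7 drops to a single bond, and C1 has four single bonds. The product is drawn with no formal charges. C1 is its one carbon bonded to both sulfur and oxygen.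

The level is B3LYP-D3(BJ)/def2-SVP in the gas phase, for geometries and harmonic frequencies too; in this class two molecules become one; both reaction energies are differences between the separate, relaxed molecules of the two sides, product side less reactant side; each species counts as an ideal gas at 1 atm, 298.15 K; what is called the entropy term is minus the temperature times the change of entropy: plus where entropy is lost, minus where it is gained. In electronic energy the reaction energy is -42.0 kcal/mol, in free energy -24.4 kcal/mol: this step's correction comes to +17.6 kcal/mol. By itself the entropy term is +13.7 kcal/mol: of two molecules' translation and rotation only one molecule's is left in the product; the remaining +3.9 kcal/mol of the correction comes from zero-point energy and thermal enthalpy. Across all classes, over 30,148 computed steps in which two molecules become one (none larger than 28 non-hydrogen atoms), the middle one of the corrections is +18.1 kcal/mol; four in five stay between +16.0 kcal/mol and +19.8 kcal/mol; for a similar step of a class not counted here the rule by the count of molecules says: add 18.1 kcal/mol to its electronic reaction energy; margin 2.1 kcal/mol. The margin is too narrow for some kinds of joining, though, whose correction is only about 15 kcal/mol. The 92 steps counted for this class have their median correction at +17.8 kcal/mol, and four in five of the corrections lie between +17.0 kcal/mol and +19.1 kcal/mol; this step's own correction lies inside that range. For a further step of the class: add 17.8 kcal/mol to its electronic reaction energy to obtain the one in free energy; margin 1.3 kcal/mol (how far that range reaches from its median: at least four in five of the counted steps stay within that margin); the two margins come from how far the corrections scatter; the error of the level itself is in neither. For this step the count of molecules alone leads to -23.9 kcal/mol, the calculation to -24.4 kcal/mol: a gap of 0.5 kcal/mol, inside the count's margin of 2.1 kcal/mol. Worked with the class's median, -42.0 kcal/mol plus 17.8 kcal/mol comes to -24.2 kcal/mol, which lies 0.2 kcal/mol from the computed -24.4 kcal/mol, inside the class's margin of 1.3 kcal/mol; here the class's rule comes nearer.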